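The bonds that have to be made and changed carry the labels of the reaction as drawn, `C[C:9](=[CH2:7])[C:6](F)=[CH2:8].c1cc(C[CH:1]=[O:3])ccn1>>C[C:9]1=[C:6](F)[CH2:8][C@@H:1](Cc2ccncc2)[O:3][CH2:7]1`. Two bonds have to be made: C8-C1 forms, and C7-O3 forms. C8-C6 drops to a single bond, C9-C7 drops to a single bond, and C1-O3 drops to a single bond, while C6-C9 rises to a double bond. As drawn, from left to right, this step is a hetero-Diels-Alder reaction of a diene with a heterodienophile. C6 carries the fluorine and C9 the methyl group, and C1 is the aldehyde carbon, joined through a methylene link to the pyridine ring. C8 ends up bonded to C1 and C7 to O3, so a ring of six atoms closes in the product.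

The saddle point of this step, in which the reacting atoms form a ring of six atoms in an exo shape, and the minima on both sides were optimised at B3LYP-D3(BJ)/def2-SVP. Every other level here is a single point on those structures. How high is the barrier at each level, and how far do the values lie apart? What reaction energy does each level give? Here the level is B3LYP-D3(BJ)/def2-SVP in the gas phase, energies are told in electronic energy and a barrier is measured from the separated molecules, save where something else is named. The optimised structures themselves yield a barrier that comes to 17.1 kcal/mol in electronic energy above the separated molecules at B3LYP-D3(BJ)/def2-SVP in the gas phase. The first single point yields a barrier that comes to 24.6 kcal/mol in electronic energy above the separated molecules at B3LYP/6-31G(d)//B3LYP-D3(BJ)/def2-SVP in the gas phase. The second yields a barrier that comes to 19.9 kcal/mol in electronic energy above the separated molecules at M06-2X/6-31G(d)//B3LYP-D3(BJ)/def2-SVP in the gas phase. The third yields a barrier that comes to 23.3 kcal/mol in electronic energy above the separated molecules at ωB97M-V/def2-TZVP//B3LYP-D3(BJ)/def2-SVP in the gas phase.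

Now the reaction energies, for the same minima and in the same order. The optimised minima yield a reaction energy of -29.8 kcal/mol in electronic energy between the separate, relaxed molecules of the two sides at B3LYP-D3(BJ)/def2-SVP in the gas phase. The first single point yields a reaction energy of -23.1 kcal/mol in electronic energy between the separate, relaxed molecules of the two sides at B3LYP/6-31G(d)//B3LYP-D3(BJ)/def2-SVP in the gas phase. The second yields a reaction energy of -35.3 kcal/mol in electronic energy between the separate, relaxed molecules of the two sides at M06-2X/6-31G(d)//B3LYP-D3(BJ)/def2-SVP in the gas phase. The third yields a reaction energy of -29.6 kcal/mol in electronic energy between the separate, relaxed molecules of the two sides at ωB97M-V/def2-TZVP//B3LYP-D3(BJ)/def2-SVP in the gas phase.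

The next question is how far each single-point barrier stands from the value of the optimised structures, taken in the same order. Going from B3LYP-D3(BJ)/def2-SVP to B3LYP/6-31G(d)//B3LYP-D3(BJ)/def2-SVP, in electronic energy in the gas phase, raises the barrier, counted from the separated molecules, by 7.5 kcal/mol. Next, going from B3LYP-D3(BJ)/def2-SVP to M06-2X/6-31G(d)//B3LYP-D3(BJ)/def2-SVP, in electronic energy in the gas phase, raises the barrier, counted from the separated molecules, by 2.8 kcal/mol. Finally, going from B3LYP-D3(BJ)/def2-SVP to ωB97M-V/def2-TZVP//B3LYP-D3(BJ)/def2-SVP, in electronic energy in the gas phase, raises the barrier, counted from the separated molecules, by 6.2 kcal/mol.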